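Study notes, one step, a group transfer across a double bond. The forecaster could see the structures, the bonds that change, the level and the medium. It could see no number from the calculation, so every energy, length and bond order below was closed to it.

The step as drawn: `C/[CH:1]=[CH:4]\N.[H]/N=[C:8](\N)[N:3](C)C>>[H]/N=[C:8](\N)[CH:4](N)[CH:1](C)[N:3](C)C`. Partner A is `[H]/N=[C:8](\N)[N:3](C)C`, which bears N3 and C8, and partner B is `C/[CH:1]=[CH:4]\N`, which bears C1 and C4.

What the drawing gives me: C8 carries three nitrogens, namely the imine nitrogen, an amino nitrogen and N3, which bears two methyl groups. C1 and C4 share the double bond, with a methyl group on C1 and an amino group on C4. In the product C8 sits on C4 and N3 sits on C1, so the dimethylamino group has moved from C8 to C1. C8 keeps its imine nitrogen and its amino group. C8-C4 forms, N3-C1 forms, N3-C8 breaks, and C4-C1 drops to a single bond. At the transition state C8, N3, C1 and C4 make a ring of four atoms.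

The forecaster reasoned that such a cyclic array would be poorly suited to a smooth flow of orbitals. The forecaster argued that the substituents should work against the step, since the natural polarity of the partners should run opposite to the required bond pattern. The forecaster judged that N3 would give up its conjugation on leaving. The forecaster thought the sole push forward would come from turning a pi bond into two sigma bonds. From this the forecaster guessed one number for the barrier above the complex. The forecaster pictured C8-C4 still open at the transition state and N3-C8 stretched but unbroken, and it guessed a length for each. The forecaster reasoned that making and breaking would have come equally far, and it expected a central transition state.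

Now the calculation, and a note for later: what follows is electronic energy at ωB97M-V/def2-TZVP on geometries from B3LYP-D3(BJ)/def2-SVP in the gas phase wherever nothing else is named, with each barrier counted from the complex of the two partners. The path runs in one stage.

How high is the climb, and where does the energy go? Split by partner at the saddle point, the 28.7 kcal/mol of electronic energy to distort partner A, the 24.9 kcal/mol of electronic energy to distort partner B and the electronic interaction energy of 4.3 kcal/mol between them add up to the barrier of 57.9 kcal/mol in electronic energy above the separated molecules at B3LYP-D3(BJ)/def2-SVP in the gas phase. Setting the two partners side by side, the electronic distortion energy of partner B at B3LYP-D3(BJ)/def2-SVP in the gas phase, 24.9 kcal/mol, is smaller than that of partner A, 28.7 kcal/mol. The climb from the complex comes out as a barrier of 67.9 kcal/mol in electronic energy above the complex of the two partners at ωB97M-V/def2-TZVP//B3LYP-D3(BJ)/def2-SVP in the gas phase. The blind forecast of 48.0 kcal/mol for the barrier in electronic energy above the complex of the two partners at ωB97M-V/def2-TZVP//B3LYP-D3(BJ)/def2-SVP in the gas phase was 19.9 kcal/mol too low. The step closes with a reaction energy of -5.1 kcal/mol in electronic energy between the minima at the two ends of the path at ωB97M-V/def2-TZVP//B3LYP-D3(BJ)/def2-SVP in the gas phase.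

On to the geometry. The new carbon-carbon bond finishes at C8-C4 measuring 1.52 Å at the product end of the path, and the saddle point has C8-C4 measuring 2.10 Å at the transition state. The forecast of 2.15 Å for C8-C4 was 0.05 Å too long, which counts as a hit. The breaking bond starts from N3-C8 measuring 1.38 Å at the reactant end of the path and stands at N3-C8 measuring 1.55 Å at the transition state. The forecast of 1.95 Å for N3-C8 was 0.40 Å too long. The new carbon-nitrogen bond shows N3-C1 measuring 1.87 Å, with N3-C1 measuring 1.48 Å at the product end of the path.

How far has each bond come? The charges are IAO charges and the bond orders are of Wiberg's kind, in the IAO basis, at B3LYP-D3(BJ)/def2-SVP. The optimised structure has a bond order of 0.37 for C8-C4 at the transition state, a bond order of 0.52 for N3-C1 and a bond order of 0.83 for N3-C8. The drawn double bond carries a bond order of 1.20 for C4-C1. Bond by bond, C8-C4 stands at 39% of its change in bond order. For the other new bond, N3-C1 stands at 54% of its change in bond order. On the breaking side, N3-C8 stands at 28% of its change in bond order, and at the transition state, N3-C8 is less advanced than N3-C1. On average the three forming and breaking bonds stand at 40% of their change in bond order at the transition state. The blind forecast that the transition state would be central holds: the transition state is central.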